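`N#Cc1ccc([C:5]#[N+:9][N-:7][CH:8]=[CH2:3])cc1`

C5-C3 has to be made in `N#Cc1ccc([C:5]#[N+:9][N-:7][CH:8]=[CH2:3])cc1>>N#Cc1ccc([C:5]2=[N:9][N:7]=[CH:8][CH2:3]2)cc1`, while C5-N9 and C8-C3 each have to give up one of their drawn bonds and N7-C8 has to take one on. As drawn, from left to right, this step is a 1,5-electrocyclisation of an N-vinyl nitrile imine.

What does the reactant hold? Its reacting atoms form an open chain, C5, N9, N7, C8, C3, in that order. C5 bears a benzene ring, and that ring carries a cyano group para to C5. C5 is triple-bonded to N9, which has the formal positive charge. N7 has the formal negative charge and single bonds to N9 and C8. C8 bears one hydrogen and is double-bonded to C3, a methylene end with two hydrogens.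

Where does the new bond lie? C5 and C3 are the two ends of that chain, and they are unbonded in the reactant. C5-C3 forms between them and closes the chain. This is the one bond that forms, and as drawn none breaks.

What becomes of the multiple bonds? C5-N9 is triple on the left and double on the right. C8-C3 drops to a single bond. N7-C8 rises to a double bond.

What is new in the product? It has a five-membered ring of C5, N9, N7, C8 and C3, with the two nitrogens adjacent and neither carrying a formal charge. C3 is now a ring methylene between C5 and C8, and C5 still bears its benzene ring with the cyano group.

Electronic energies in the gas phase, barriers from the reactant at its lowest located minimum; both levels on geometries from B3LYP-D3(BJ)/def2-SVP. -1.2 kcal/mol: by so much this step's barrier moves from B3LYP-D3(BJ)/def2-SVP, 18.4 kcal/mol, to B3LYP-D3(BJ)/def2-TZVP, 17.2 kcal/mol. The 100 steps of its class computed alike show -1.2 kcal/mol in the median for that change, eight of ten between -1.5 kcal/mol and -0.8 kcal/mol: this step lies inside that span. For a next step of this class computed alike: add the class's median to the barrier at B3LYP-D3(BJ)/def2-SVP and allow for 0.4 kcal/mol: in eight of ten or more of these steps the sum lay that near the barrier at B3LYP-D3(BJ)/def2-TZVP. For this step the sum is 17.2 kcal/mol and the barrier at B3LYP-D3(BJ)/def2-TZVP 17.2 kcal/mol: 0.0 kcal/mol apart, within the allowance; taken as it is, the barrier at B3LYP-D3(BJ)/def2-SVP misses that at B3LYP-D3(BJ)/def2-TZVP by 1.2 kcal/mol; this step is one of the 100 steps counted.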